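In the reactant `[CH2:9]=[CH:4][CH2:6][S:2][C:1](=[CH2:7])c1ccccn1` the sulfur atom S2 joins two unsaturated arms. On one side stands C1, which carries a pyridyl ring, attached through the ring carbon next to nitrogen, and a double bond to the terminal methylene carbon C7. On the other side stands the allyl chain, in which the methylene carbon C6 is bonded to C4 and C4 is doubly bonded to the terminal carbon C9. The product `[CH2:6]=[CH:4][CH2:9][CH2:7][C:1](=[S:2])c1ccccn1` is a thioketone with a butenyl chain. To reach it, C7-C9 forms and S2-C6 breaks. In the same step C1-S2 rises to a double bond, C6-C4 rises to a double bond, C7-C1 drops to a single bond and C4-C9 drops to a single bond. At the saddle point the reacting atoms form a ring of six atoms with a chair shape.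

From the structures alone, the forecaster reasoned that the bond from sulfur to the allylic carbon is long and weak and should stretch easily. It reasoned that the pyridyl ring on C1 would conjugate with the developing thiocarbonyl group and would stabilise the transition state. The forecaster thought that the unsubstituted methylene end would leave the new bond free to close. The barrier was therefore expected to lie somewhat below that of the oxygen analogue. For the reaction energy, the forecaster argued that the π part of a carbon-sulfur double bond is weak relative to the single bond, so that the driving force should be small. It expected conjugation of the thioketone with the ring and the new carbon-carbon bond to tip the balance toward the product.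

A convention comes before any energy: the level is ωB97M-V/def2-TZVP//B3LYP-D3(BJ)/def2-SVP in the gas phase and the energies are given in electronic energy, unless something else is named; a barrier is counted from the reactant at its lowest located minimum. For the climb to the chair saddle point the calculation finds a 22.2 kcal/mol barrier in electronic energy above the reactant at its lowest located minimum at ωB97M-V/def2-TZVP//B3LYP-D3(BJ)/def2-SVP in the gas phase. The blind forecast of 22.0 kcal/mol for the barrier in electronic energy above the reactant at its lowest located minimum at ωB97M-V/def2-TZVP//B3LYP-D3(BJ)/def2-SVP in the gas phase was 0.2 kcal/mol too low, which counts as a hit. Across the whole step the calculation yields a reaction energy in electronic energy between the separate, relaxed molecules of the two sides at ωB97M-V/def2-TZVP//B3LYP-D3(BJ)/def2-SVP in the gas phase that comes to -4.2 kcal/mol. On this balance between the two sides, the blind forecast of -6.0 kcal/mol for the reaction energy in electronic energy between the separate, relaxed molecules of the two sides at ωB97M-V/def2-TZVP//B3LYP-D3(BJ)/def2-SVP in the gas phase was 1.8 kcal/mol too low, which counts as a hit.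

The starting point of the count is the next thing to vary. Counted along the path itself, the same saddle point has a 22.2 kcal/mol barrier in electronic energy above the minimum at the reactant end of the path at ωB97M-V/def2-TZVP//B3LYP-D3(BJ)/def2-SVP in the gas phase.

The level of theory is what remains, with the geometries untouched: with the saddle point and the minima on both sides kept as optimised at B3LYP-D3(BJ)/def2-SVP, the barrier in electronic energy above the reactant at its lowest located minimum in the gas phase comes to 15.7 kcal/mol at B3LYP-D3(BJ)/def2-SVP, 16.0 kcal/mol at PBE0-D3(BJ)/def2-SVP, 17.5 kcal/mol at PBE0-D3(BJ)/def2-TZVP, 20.7 kcal/mol at ωB97X-D/def2-SVP and 22.2 kcal/mol at ωB97M-V/def2-TZVP. Each can be referred to the geometry's own level. Set against B3LYP-D3(BJ)/def2-SVP, PBE0-D3(BJ)/def2-SVP//B3LYP-D3(BJ)/def2-SVP moves the barrier, counted from the reactant at its lowest located minimum, by 0.3 kcal/mol, which counts as about the same, both in electronic energy in the gas phase. Set against B3LYP-D3(BJ)/def2-SVP, PBE0-D3(BJ)/def2-TZVP//B3LYP-D3(BJ)/def2-SVP raises the barrier, counted from the reactant at its lowest located minimum, by 1.9 kcal/mol, both in electronic energy in the gas phase. Set against B3LYP-D3(BJ)/def2-SVP, ωB97X-D/def2-SVP//B3LYP-D3(BJ)/def2-SVP raises the barrier, counted from the reactant at its lowest located minimum, by 5.1 kcal/mol, both in electronic energy in the gas phase.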